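Look at the groups on the reacting atoms in `COc1ccc(/[C:6](=[N:5]\C)[N:7]=[N+:3]=[N-:2])cc1>>COc1ccc(-[c:6]2[n:5](C)[n:2][n:3][n:7]2)cc1`: a methyl group sits on N5, and a para-methoxyphenyl ring sits on C6, the carbon between N5 and N7. The step drawn here, read from left to right, is an azide-tetrazole ring closure.

What is the molecule on the left? It is an azide on an imine carbon: C6 carries a double bond to N5 and a single bond to N7, the inner atom of the azide chain N7, N3, N2. N3 bears a formal positive charge and the end atom N2 a formal negative one. And on the right? You have a neutral five-membered ring, the tetrazole, with C6, N5, N2, N3 and N7 in turn: four nitrogens and one carbon. Which bond is new? N5-N2 forms, joining the imine nitrogen to the end of the azide chain, and this new bond closes the ring. Which bond is gone? None is. Written with localised bonds, C6-N7 rises to a double bond, and N5-C6 and N3-N7 each drop to a single bond. You now find N5 with three single bonds, to the methyl carbon, to C6 and to N2.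

The comparison is of electronic energies in the gas phase; both levels are run on one set of geometries, from B3LYP-D3(BJ)/def2-SVP; by reaction energy is meant the difference between the reactant and the product, each at its lowest located minimum. For this step the calculation gives a reaction energy of -18.0 kcal/mol at B3LYP/def2-SVP and of -18.3 kcal/mol at B3LYP-D3(BJ)/def2-SVP, a shift of -0.3 kcal/mol. For this class (401 counted steps), the median shift is -0.8 kcal/mol and eight of ten fall between -1.2 kcal/mol and -0.3 kcal/mol; among those counted, this step lies at the upper end of that span. For a further step in this class, the estimate of the reaction energy at B3LYP-D3(BJ)/def2-SVP is the value at B3LYP/def2-SVP less 0.8 kcal/mol, allowing 0.5 kcal/mol, that span's farthest reach from its median; the margin is on the shift between the two levels alone, not on how accurate either level is. This step by the rule: -18.0 kcal/mol less 0.8 kcal/mol comes to -18.8 kcal/mol; the calculation at B3LYP-D3(BJ)/def2-SVP has -18.3 kcal/mol, 0.5 kcal/mol away, inside the margin.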